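Start at the reactant end of the path, where every bond of the starting molecule still stands as drawn and the ring is closed. The step as drawn runs `CC[C@@:9]1(c2cccc([N+](=O)[O-])c2)[CH2:2][C:8](=O)[O:7]1>>CC[C:9](c1cccc([N+](=O)[O-])c1)=[O:7].O=[C:8]=[CH2:2]`. The step drawn here, read from left to right, is a [2+2] cycloreversion of a beta-lactone to a ketene and a carbonyl compound.

Reading the left side atom by atom: the ring has four members, and going round it gives C9, C2, C8 and O7, with O7 closing back onto C9. C8 is the carbonyl carbon of the lactone. It carries an exocyclic oxygen, drawn double, which bears no label and stays on C8 on the right side as well. C2 is a plain methylene between C8 and C9, with two hydrogens and no other group on it. O7 is the ring oxygen, bonded to both C8 and C9. C9 carries no hydrogen: its four neighbours are O7, C2, an ethyl group and a phenyl ring, and that phenyl ring has a nitro group at the meta position relative to C9. C9 is also the one stereocentre of the reactant as drawn.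

Now the changes. Two bonds break, and they stand opposite each other in the ring: C2-C9 breaks and O7-C8 breaks. The other two ring bonds stay, each between the same two atoms as before. C2-C8 rises to a double bond, and C9-O7 rises to a double bond. Nothing new joins atoms that were unbonded in the reactant. One molecule goes in and two come out. The right side holds `CC[C:9](=[O:7])c1cccc([N+](=O)[O-])c1`, the aryl ketone, in which C9 is now the carbonyl carbon with O7 as its oxygen, still carrying the ethyl group and the nitro-substituted phenyl ring, and with its stereocentre gone. Beside it stands `[CH2:2]=[C:8]=O`, the ketene, made of C2 as a methylene end and C8 with its exocyclic oxygen, so C8 has two double bonds.

The path was followed from the saddle point down to both ends, the lactone on one side and the ketone and ketene on the other. How far have the two breaking bonds come at that saddle point, and where does this step stand among its like?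

How far a bond has come means the share that it has made of its change in Wiberg bond order between the path's two ends; energies are electronic, at B3LYP-D3(BJ)/def2-SVP, in the gas phase, counted from the minimum at the reactant end of the path. The step has a barrier of 48.5 kcal/mol and a reaction energy of +22.1 kcal/mol. The saddle point in numbers: C2-C9 2.41 Å (bond order 0.29) and O7-C8 1.63 Å (bond order 0.59). 57%: so far, on the mean, the two breaking bonds have come at the saddle point; over 143 steps of the class, computed alike, the median is 62%, and the middle eight tenths run from 55% to 68%: this step lies inside that span. Halved at the median of their reaction energies, +25.4 kcal/mol, these steps show a median of 57% at the saddle points of the less uphill half and of 65% in the other half: in this class the bonds have come less far at the saddle points of the less uphill steps; this step is of the less uphill half. Three classes, computed alike and ordered by their median reaction energies, each with that median and, behind it, the median of how far the bonds have come at its saddle points: a loss of carbon dioxide from a dioxazolone to an isocyanate (the Lossen type), 65 steps: -46.0 kcal/mol, 45%; a hetero-Diels-Alder reaction of a diene with a heterodienophile, 614 steps: -15.4 kcal/mol, 43%; this step's class, 143 steps: +25.4 kcal/mol, 62%. Eight of ten or more of the steps of this step's class keep within 7 points of its median; allow for as much on a next step of the class; less far the less uphill that next step is.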